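Both members share one backbone, `C[C:3](=[O:9])C[C:7]([NH2:6])=O` and `C[C:3](=[O:9])C[C:7](=O)[NH:6]O`: a methyl ketone whose carbonyl carbon C3 is joined through a methylene group to the amide carbon C7. Reading the drawn reaction `C[C:3](C[C:7](=O)[NH2:6])=[O:9]>>C[C:3]1([NH2:6])C[C:7](=O)[O:9]1`, the amide nitrogen N6 leaves C7 and is found on C3 in the product. The bond C7-N6 breaks, C3-N6 forms, and C7-O9 forms, closing a ring of four atoms in the product `C[C:3]1([NH2:6])C[C:7](=O)[O:9]1`. The carbonyl bond C3-O9 drops to a single bond. The one change between the members sits directly on a reacting atom. N6 bears two hydrogens in the hydrogen member; in the hydroxy member one of them is replaced by a hydroxy group, as in `C[C:3](C[C:7](=O)[NH:6]O)=[O:9]>>C[C:3]1([NH:6]O)C[C:7](=O)[O:9]1`.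

From the structures alone, the forecaster reasoned that N6 would be depleted of electron density at the saddle point, since it was thought to donate its lone pair to C3 while keeping hold of C7. A hydroxy group on nitrogen should, in the forecaster's view, pull density away and make N6 a poorer donor toward C3. The forecaster thought that an internal contact between the hydroxy group and O9 would stabilise the open-chain reactant. It reasoned that easier breaking of the amide bond in the hydroxy member might count against this, but expected the attack of N6 on C3 to decide the height. One would therefore expect some advantage for the hydrogen member.

For what follows, energies are given in electronic energy at B3LYP-D3/TZVP in the gas phase, unless something else is named, and a barrier is counted from the reactant as the data set optimised it on its own. The energies are the RGD1 data set's own, at B3LYP-D3/TZVP; the set assigned each saddle point to its reaction with a trained classifier and reports no path followed from any of them at a DFT level; bond orders and charges are ours, at B3LYP-D3(BJ)/def2-SVP on the data set's geometries. For the two barriers, the calculation gives that the barrier in electronic energy at B3LYP-D3/TZVP in the gas phase (above the reactant as the data set optimised it on its own) of the hydroxy member lies 6.3 kcal/mol below that of the hydrogen member. On which member lies below the other: the blind forecast that the hydrogen member would have the lower barrier does not hold: the barrier in electronic energy at B3LYP-D3/TZVP in the gas phase (above the reactant as the data set optimised it on its own) for the hydroxy member, 65.4 kcal/mol, is lower than that for the hydrogen member, 71.7 kcal/mol. On the size of the gap: the blind forecast of 2.0 kcal/mol for the gap by which the hydrogen member would lie below the other, both barriers taken in electronic energy at B3LYP-D3/TZVP in the gas phase (above the reactant as the data set optimised it on its own), came out 8.3 kcal/mol too large.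

The two saddle points can now be set side by side, and the bond orders are of Wiberg's kind, in the IAO basis and the charges are IAO charges, at B3LYP-D3(BJ)/def2-SVP on the data set's geometries. The substituent stands on N6. The charge there is the natural thing to ask about: the charge on N6 at the transition state of the hydrogen member, -0.43 e, is more negative than that at the transition state of the hydroxy member, -0.13 e. For the carbon that receives the nitrogen, the charge on C3 at the transition state of the hydrogen member, 0.37 e, and that at the transition state of the hydroxy member, 0.36 e, are about the same. For the carbon that gives it up, the charge on C7 at the transition state of the hydrogen member, 0.49 e, and that at the transition state of the hydroxy member, 0.50 e, are about the same, and for the ring-closing oxygen, the charge on O9 at the transition state of the hydrogen member, -0.64 e, and that at the transition state of the hydroxy member, -0.63 e, are about the same.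

Next come the bonds to N6. For the forming bond, C3-N6 at the transition state of the hydrogen member, 1.56 Å, and N6-C3 at the transition state of the hydroxy member, 1.55 Å, are about the same. The breaking bond appears in the calculation as C7-N6 at 1.86 Å at the transition state of the hydrogen member and as N6-C7 at 1.89 Å at the transition state of the hydroxy member. For the carbon-oxygen closure, C7-O9 at the transition state of the hydrogen member, 2.08 Å, and that bond at the transition state of the hydroxy member, 2.09 Å, are about the same. Within the hydrogen member, C3-N6 is further along than C7-O9 at the transition state of the hydrogen member, and at the transition state of the hydrogen member, C7-O9 is less advanced than C7-N6. Within the hydroxy member, at the transition state of the hydroxy member, N6-C3 is further along than C7-O9, and at the transition state of the hydroxy member, N6-C7 is further along than C7-O9. As to position, the transition state is central in both members. For the two product sides, the calculation gives that the reaction energy in electronic energy at B3LYP-D3/TZVP in the gas phase (between the molecules of the two sides, each as the data set optimised it on its own) for the hydrogen member, 16.9 kcal/mol, is higher than that for the hydroxy member, 14.3 kcal/mol.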